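`N#C[C:9]#[C:4][CH2:8][B:1]1OCCO1.C1CC1[CH:3]=[O:7]`

Ring to track: C9, C4, C8, B1, O7, C3, six atoms in all, in `N#C[C:9]#[C:4][CH2:8][B:1]1OCCO1.C1CC1[CH:3]=[O:7]>>N#C[C:9](=[C:4]=[CH2:8])[C@H:3](C1CC1)[O:7][B:1]1OCCO1`. As drawn, from left to right, this step is a propargylboration of an aldehyde, in which the far end of the triple bond takes the carbonyl carbon over a ring of six.

Left side, two molecules. `N#C[C:9]#[C:4][CH2:8][B:1]1OCCO1` is a boronic ester: B1 sits in a five-membered ring built from ethylene glycol, and its one carbon substituent is the methylene carbon C8. C8 is attached to the alkyne unit C4 and C9, and C9 carries a cyano group. `[O:7]=[CH:3]C1CC1` is cyclopropanecarbaldehyde, with C3 as the carbonyl carbon, O7 as the carbonyl oxygen, and the cyclopropyl group on C3. Right side, one molecule: `[CH2:8]=[C:4]=[C:9](C#N)[C@@H:3]([O:7][B:1]1OCCO1)C1CC1`, an allene joined through C3 to a borate ester. No atom on either side carries a formal charge.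

Two bonds form. C9-C3 is the new link between the two carbon skeletons, and B1-O7 ties boron to the old carbonyl oxygen. One bond breaks, C8-B1, which detaches boron from the chain it started on. Boron has three bonds on each side and swaps a carbon for an oxygen. Along the chain, C4-C8 rises to a double bond and C9-C4 drops to a double bond, which leaves C8 as the bare methylene end of the allene. At the aldehyde end, O7-C3 drops to a single bond. C3 is drawn as a stereocentre on the right, with one configuration given.

A reaction energy here is the product side's energy less the reactant side's, taken between the separate, relaxed molecules of the two sides; in this class two molecules become one; geometries, harmonic frequencies and energies are all computed at B3LYP-D3(BJ)/def2-SVP in the gas phase. This step has an electronic reaction energy of -37.4 kcal/mol; with zero-point energy it stands at -34.7 kcal/mol: a correction of +2.7 kcal/mol. Zero-point energy is what vibrations hold even at absolute zero, and the correction is its change from the reactant side to the product side; two molecules end as one, so free motion has turned into further vibrations, and the product side holds more zero-point energy. Across all classes, over 30,156 computed steps in which two molecules become one (none larger than 28 non-hydrogen atoms), the middle one of the corrections is +4.5 kcal/mol; four in five stay between +3.4 kcal/mol and +5.6 kcal/mol; so the rule by the count of molecules reads, for a step of no known class: its electronic reaction energy plus 4.5 kcal/mol, with 1.1 kcal/mol as the margin. That margin comes from the classes counted, most of them cycloadditions, and holds less often outside them. Counting this class alone, 48 steps give a median correction of +3.8 kcal/mol, four in five between +3.1 kcal/mol and +4.3 kcal/mol; this step's own correction lies under that range. The class's rule gives a further step's reaction energy with zero-point energy as its electronic reaction energy plus 3.8 kcal/mol, and its margin is 0.7 kcal/mol, that range's farthest reach from its median, which covers at least four in five of the counted steps; it is the correction's spread that the margin measures: how accurate the reaction energy is at this level is another matter. Worked on this step, the rule by the count of molecules gives -32.9 kcal/mol; the calculation has -34.7 kcal/mol; the two lie 1.8 kcal/mol apart, outside the count's margin of 1.1 kcal/mol. The class's rule, worked likewise: -37.4 kcal/mol plus 3.8 kcal/mol gives -33.6 kcal/mol, and that lies 1.1 kcal/mol from the computed -34.7 kcal/mol, outside the class's margin of 0.7 kcal/mol; the nearer estimate is the class's.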